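`CCO[C:4]([N:2](C)[CH2:5][CH:7]=[CH2:9])=[CH2:3]`

The ring of atoms in which the bonds change has six members, C3, C4, N2, C5, C7 and C9, and it stands open in the reaction as drawn: `CCO[C:4]([N:2](C)[CH2:5][CH:7]=[CH2:9])=[CH2:3]>>CCO/[C:4](=[N:2]\C)[CH2:3][CH2:9][CH:7]=[CH2:5]`. The reactant is a tertiary amine: N2 carries a methyl group, the methylene carbon C5 of an allyl chain, and the vinyl carbon C4. Besides N2, C4 bears an ethoxy group and is double-bonded to the terminal methylene carbon C3. Along the allyl chain, C5 is joined to the methine carbon C7, which is double-bonded to the terminal methylene carbon C9. Apart from their neighbours in the chain, C3, C5, C7 and C9 bear hydrogen alone. In this step a new bond C3-C9 forms between the two methylene ends, and N2-C5 breaks. C3-C4 drops to a single bond and C7-C9 drops to a single bond, while C4-N2 rises to a double bond and C5-C7 rises to a double bond. The product is open-chain, with an imine carbon at C4 and a terminal methylene carbon at C5. A card (the numbers of one class's reactions, counted together) of this reaction's class rests on 30 reactions that we have computed ourselves; each is, as drawn, a Claisen-type [3,3]-sigmatropic rearrangement of an allyl vinyl or allyl aryl ether, sulfide or amine; these reactions all start from an N-allyl-N-methyl enamine with a group on the vinyl carbon that bears nitrogen; the card takes, of each reaction, the path that passes through a chair-shaped saddle point and forms the new stereogenic double bond in the (Z) form. A barrier counts from the minimum at the reactant end of the path; all energies are electronic, at ωB97M-V/def2-TZVP//B3LYP-D3(BJ)/def2-SVP in the gas phase. On the card the middle eight tenths of the barriers run from 32.8 kcal/mol to 39.0 kcal/mol, around a median of 34.9 kcal/mol. Estimating each member by the median of all the others gives a mean absolute error of 2.3 kcal/mol, and 53% of the members come out within two kcal/mol. For this reaction, left out of the count, the card says 34.8 kcal/mol. Computed, this reaction's barrier comes to 36.8 kcal/mol. That lies inside the span of the card's middle eight tenths. The estimate came out 2.0 kcal/mol too low, a miss about as large as the card's mean error of 2.3 kcal/mol. At the saddle point, C3-C9 measures 2.08 Å to 2.20 Å in eight of ten of the card's reactions, 2.17 Å by the card's estimate and 2.16 Å in the calculation; N2-C5 measures 1.90 Å to 1.97 Å in eight of ten of the card's reactions, 1.94 Å by the card's estimate and 1.91 Å in the calculation.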